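The task is to follow the reaction `COCc1ccc([C:6]#[N+:2][S-:3])cc1.Br[C:1]#[CH:7]>>COCc1ccc(-[c:6]2[n:2][s:3][cH:7][c:1]2Br)cc1` along its path, bond by bond, and to state the height of its barrier. As drawn, from left to right, this step is a 1,3-dipolar cycloaddition of a nitrile sulfide to an alkyne.

At the reactant end of the path stand the two partners, `COCc1ccc([C:6]#[N+:2][S-:3])cc1` and `[CH:7]#[C:1]Br`. The nitrile sulfide carries a benzene ring with two groups on opposite ring carbons: a methoxymethyl group on one, and on the other the chain of C6, N2 and S3. In that chain C6 is triply bonded to N2, N2 bears the formal positive charge and S3 bears the formal negative charge. In the alkyne C1 bears the bromine, C7 bears the hydrogen, and a triple bond joins the two.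

The product is `COCc1ccc(-[c:6]2[n:2][s:3][cH:7][c:1]2Br)cc1`, a five-membered ring that holds nitrogen and sulfur as neighbours. Read round this ring, the atoms run C6, N2, S3, C7, C1 and back to C6. C6 keeps the benzene ring, C1 keeps the bromine and C7 keeps its hydrogen. Two bonds form: C6-C1 and S3-C7. Each of C6-N2 and C1-C7 is drawn as a triple bond on the left and as a ring bond on the right.

Energies and bond orders come next, and each has its convention. Unless something else is named, an energy here is an electronic energy at B3LYP-D3(BJ)/def2-SVP in the gas phase, and a barrier is counted from the complex of the two partners. The bond orders are of Wiberg's kind, in the IAO basis and the charges are IAO charges. The path has a single stage.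

Which distances separate C6 from C1 and S3 from C7 near the start of the stretch in which the bonds change, and how high is the energy there? In the calculation, 2% into the stretch of the path in which the bonds change, the electronic energy at B3LYP-D3(BJ)/def2-SVP in the gas phase stands at 11.0 kcal/mol above the complex of the two partners; C6-C1 is 2.71 Å long (bond order 0.05), S3-C7 is 2.84 Å long (0.09).

Where does the transition state lie? The transition state lies at 24% of the stretch of the path in which the bonds change. Judged by how far the bond changes have come at the transition state, 19% on average (under 40% early, over 60% late), the transition state is early; the per cent of the stretch says where it lies on the way, which is another measure.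

How high does it stand? The calculation finds a barrier in electronic energy above the complex of the two partners at B3LYP-D3(BJ)/def2-SVP in the gas phase that comes to 15.3 kcal/mol. Beside it stands a barrier in electronic energy above the complex of the two partners at ωB97M-V/def2-TZVP//B3LYP-D3(BJ)/def2-SVP in the gas phase that comes to 17.3 kcal/mol.

The bonds to look at again are C6-C1 and S3-C7. On the computed path, 25% into the stretch of the path in which the bonds change, the electronic energy at B3LYP-D3(BJ)/def2-SVP in the gas phase stands at 15.2 kcal/mol above the complex of the two partners; C6-C1 is 2.37 Å long (bond order 0.21), S3-C7 is 2.65 Å long (0.27). At 25% of that stretch the path is not yet at its end: the energy there lies 90.2 kcal/mol above the minimum at the product end of the path. The step comes out with a reaction energy of -75.0 kcal/mol in electronic energy between the minima at the two ends of the path at B3LYP-D3(BJ)/def2-SVP in the gas phase. B3LYP-D3(BJ)/def2-SVP puts this step's reaction energy too high: on the same geometries ωB97M-V/def2-TZVP gives -83.5 kcal/mol.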